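`CC(=O)[C@@H]1[C@@H](Cl)[C@H:6]2[CH:5]=[CH:1][C@@H:4]1[C:3](=O)[O:9]2`

A chlorine atom sits on the ring carbon next to C6, and an acetyl group sits on the ring carbon next to C4. C5 and C1 carry the drawn double bond between those two carbons, and the carbonyl carbon C3 and the ring oxygen O9 bridge C4 and C6. As drawn, the step is `CC(=O)[C@@H]1[C@@H](Cl)[C@H:6]2[CH:5]=[CH:1][C@@H:4]1[C:3](=O)[O:9]2>>O=[C:3]=[O:9].CC(=O)[C@@H]1[C@@H](Cl)[CH:6]=[CH:5][CH:1]=[CH:4]1`. The step drawn here, read from left to right, is a retro-Diels-Alder loss of carbon dioxide from the bicyclic adduct of a 2-pyrone and an alkene.

The drawing commits us to this much: C4-C3 and C6-O9 break. C4-C1, C5-C6 and C3-O9 each rise to a double bond, and C1-C5 drops to a single bond. What has to be known first is the height of the climb, and nothing drawn gives it. What can be reasoned from the structures alone? The forecaster judged the chlorine and the acetyl group to be spectators. It reasoned that the chlorine would offer mild inductive help to the cleavage of C6-O9 (probably a mistake, since chlorine's pull should hinder a cleavage that makes C6 electron-poor) and that the acetyl group would be too remote to matter much. It expected the barrier of this family of reactions to stay roughly untouched. What about the overall energy? The forecaster reasoned that carbon dioxide and the conjugation of the new diene should outweigh losing two sigma bonds for a net two new pi bonds. It thought the opening of the bicyclic frame would help as well. It concluded that the step should be downhill in electronic energy.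

Each of these claims needs a number. Unless the sentence names something else, read every energy as electronic energy at ωB97M-V/def2-TZVP on geometries from B3LYP-D3(BJ)/def2-SVP in the gas phase and every barrier as measured from the reactant at its lowest located minimum. How high is the saddle point? The calculation arrives at a barrier of 38.2 kcal/mol in electronic energy above the reactant at its lowest located minimum at ωB97M-V/def2-TZVP//B3LYP-D3(BJ)/def2-SVP in the gas phase. The blind forecast of 33.0 kcal/mol for the barrier in electronic energy above the reactant at its lowest located minimum at ωB97M-V/def2-TZVP//B3LYP-D3(BJ)/def2-SVP in the gas phase came out 5.2 kcal/mol too low.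

How firm is that figure on the same geometries? The barrier in electronic energy above the reactant at its lowest located minimum in the gas phase, always with the saddle point and the minima on both sides as optimised at B3LYP-D3(BJ)/def2-SVP, comes to 30.8 kcal/mol at B3LYP-D3(BJ)/def2-SVP, 30.3 kcal/mol at B3LYP/6-31G(d), 38.2 kcal/mol at M06-2X/6-311+G(d,p), 34.7 kcal/mol at PBE0-D3(BJ)/def2-TZVP and 38.2 kcal/mol at ωB97M-V/def2-TZVP. Now each alternative on its own terms. To begin, with B3LYP-D3(BJ)/def2-SVP as the reference, B3LYP/6-31G(d)//B3LYP-D3(BJ)/def2-SVP moves the barrier, counted from the reactant at its lowest located minimum, by no more than 0.5 kcal/mol, in electronic energy in the gas phase: the two values count as about the same. Next, with B3LYP-D3(BJ)/def2-SVP as the reference, PBE0-D3(BJ)/def2-TZVP//B3LYP-D3(BJ)/def2-SVP gives a barrier, counted from the reactant at its lowest located minimum, that is 3.9 kcal/mol higher, in electronic energy in the gas phase. Then, with B3LYP-D3(BJ)/def2-SVP as the reference, M06-2X/6-311+G(d,p)//B3LYP-D3(BJ)/def2-SVP gives a barrier, counted from the reactant at its lowest located minimum, that is 7.4 kcal/mol higher, in electronic energy in the gas phase.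

What does a surrounding continuum do to the climb? Going from the gas phase to a conductor-like polarizable continuum model of toluene at B3LYP-D3(BJ)/def2-SVP, in electronic energy, moves the barrier, counted from the reactant at its lowest located minimum, by 0.9 kcal/mol: the two values count as about the same. With the second model of that solvent, going from the gas phase to the SMD (solvation model based on density) continuum model of toluene at B3LYP-D3(BJ)/def2-SVP, in electronic energy, moves the barrier, counted from the reactant at its lowest located minimum, by 0.7 kcal/mol: the two values count as about the same. The other solvent comes next, and here going from the gas phase to a conductor-like polarizable continuum model of acetonitrile at B3LYP-D3(BJ)/def2-SVP, in electronic energy, lowers the barrier, counted from the reactant at its lowest located minimum, by 1.9 kcal/mol. Its second model completes the set: going from the gas phase to the SMD (solvation model based on density) continuum model of acetonitrile at B3LYP-D3(BJ)/def2-SVP, in electronic energy, lowers the barrier, counted from the reactant at its lowest located minimum, by 1.7 kcal/mol.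

Where does the step lead? The path closes with a reaction energy of -5.8 kcal/mol in electronic energy between the minima at the two ends of the path at ωB97M-V/def2-TZVP//B3LYP-D3(BJ)/def2-SVP in the gas phase. The same two minima give a reaction energy of -9.0 kcal/mol in electronic energy between the minima at the two ends of the path at B3LYP-D3(BJ)/def2-SVP in the gas phase. The last comparison brings a reaction energy of -3.4 kcal/mol in electronic energy between the separate, relaxed molecules of the two sides at ωB97M-V/def2-TZVP//B3LYP-D3(BJ)/def2-SVP in the gas phase. The blind forecast of -8.0 kcal/mol for the reaction energy in electronic energy between the separate, relaxed molecules of the two sides at ωB97M-V/def2-TZVP//B3LYP-D3(BJ)/def2-SVP in the gas phase came out 4.6 kcal/mol too low.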